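`Fc1ccc([C:6]#[N+:1][O-:4])cc1.Br[C:8]#[CH:5]`

The ring of atoms in which the bonds change has five members: C6, N1 and O4 of the nitrile oxide `Fc1ccc([C:6]#[N+:1][O-:4])cc1`, and C8 and C5 of the alkyne `Br[C:8]#[CH:5]`. In the nitrile oxide, C6 is joined by a triple bond to N1, which carries the formal positive charge, and N1 is joined by a single bond to O4, which carries the formal negative charge. C6 bears a benzene ring with a fluorine atom para to it. In the alkyne, bromoacetylene, C8 bears the bromine atom and C5 the hydrogen atom, with a triple bond between the two carbons. Two bonds form: C6-C8 joins the carbon end of the dipole to the bromine-bearing alkyne carbon, and O4-C5 joins the oxygen end of the dipole to the hydrogen-bearing alkyne carbon. C6-N1 and C8-C5 each drop to a double bond as drawn. The product `Fc1ccc(-[c:6]2[n:1][o:4][cH:5][c:8]2Br)cc1` is an isoxazole, whose new ring of five atoms carries the fluorinated benzene ring on C6, bromine on C8 and hydrogen on C5.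

The numbers of 47 reactions of our own computing, each, as drawn, a 1,3-dipolar cycloaddition of a nitrile oxide to an alkyne, stand together on a card (a summary in numbers, counted over reactions of one class) of this reaction's class; they all pair a nitrile oxide with a terminal alkyne; of each the card counts the path that bonds the substituted carbon of the alkyne to the carbon end of the dipole. The level is ωB97M-V/def2-TZVP//B3LYP-D3(BJ)/def2-SVP in the gas phase, the energies are electronic, and a barrier counts from the separated molecules. The card's barriers have a median of 14.2 kcal/mol; eight of ten lie between 10.7 kcal/mol and 16.7 kcal/mol. With each member left out in turn, the median of the others misses its barrier by 1.9 kcal/mol on the mean and comes within two kcal/mol for 66% of them. Without this reaction in the count the card's median, its estimate, is 14.2 kcal/mol. Calculated, this reaction's barrier is 15.0 kcal/mol. This reaction's barrier falls inside the span of eight of ten of the card's barriers. At 0.8 kcal/mol too low, the estimate's miss is smaller than the card's mean error of 1.9 kcal/mol. At the saddle point, C6-C8: between 2.20 Å and 2.29 Å in eight of ten of the card's reactions, 2.25 Å by the card's estimate, 2.28 Å in the calculation; O4-C5: between 2.26 Å and 2.39 Å in eight of ten of the card's reactions, 2.33 Å by the card's estimate, 2.25 Å in the calculation.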